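The reactant end of the path holds two molecules, and the reaction as drawn is `N#C[CH:10]=[CH2:2].O=[N+]([O-])c1ccc([C:6](=[O:3])[O:8][OH:9])cc1>>N#C[C@H:10]1[CH2:2][O:9]1.O=[N+]([O-])c1ccc([C:6]([OH:3])=[O:8])cc1`.

As drawn, from left to right, this step is an epoxidation of an alkene by a peracid (the Prilezhaev reaction).

In `[CH2:2]=[CH:10]C#N`, a double bond joins C10, which bears the cyano group, to C2, a methylene end. In `[O:3]=[C:6]([O:8][OH:9])c1ccc([N+](=O)[O-])cc1`, a benzene ring carries a nitro group and, opposite it, C6. C6 holds O3 by a double bond and O8 by a single bond; O8 is joined to O9, and O9 carries H9. On the product side, O9 is bonded to both C2 and C10, and the former H9 sits on O3. One product holds a three-membered ring of two carbons and one oxygen. Three bonds form: C2-O9, C10-O9 and H9-O3. Two break: O9-H9 and O9-O8. C2-C10 drops to a single bond, O8-C6 rises to a double bond and C6-O3 drops to a single bond.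

For the numbers that come now, read every energy as electronic energy at B3LYP-D3(BJ)/def2-SVP in the gas phase unless the sentence names something else, and every barrier as measured from the complex of the two partners. Likewise, by bond order is meant the Wiberg bond order in the IAO basis. The atom to watch is O9, with its bonds to O8 and H9 and its two new partners C2 and C10; beside them stands O3, the new partner of H9. In the calculation, 3% into the stretch of the path in which the bonds change, the electronic energy at B3LYP-D3(BJ)/def2-SVP in the gas phase stands at 11.3 kcal/mol above the complex of the two partners; C2-O9 is 2.28 Å long (bond order 0.07), C10-O9 is 2.58 Å long (0.04), H9-O3 is 1.70 Å long (0.11), O9-H9 is 1.00 Å long (0.74), O9-O8 is 1.45 Å long (0.93).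

Where does the transition state lie? The transition state comes at 40% of the stretch of the path in which the bonds change.

How high does it stand? The path's own saddle point comes out at a 23.7 kcal/mol barrier at B3LYP-D3(BJ)/def2-SVP in the gas phase, in electronic energy, above the complex of the two partners. Beside it stands a 34.5 kcal/mol barrier at ωB97M-V/def2-TZVP//B3LYP-D3(BJ)/def2-SVP in the gas phase, in electronic energy, above the complex of the two partners.

How far has each bond come at that saddle point? 40% into the stretch of the path in which the bonds change, the electronic energy at B3LYP-D3(BJ)/def2-SVP in the gas phase stands at 23.7 kcal/mol above the complex of the two partners; C2-O9 is 1.84 Å long (bond order 0.45), C10-O9 is 2.25 Å long (0.24), H9-O3 is 1.61 Å long (0.16), O9-H9 is 1.02 Å long (0.70), O9-O8 is 1.81 Å long (0.53).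

Which of the two new bonds at O9 has moved on there? At the transition state, C10-O9 is less advanced than C2-O9.

And how do the new bond at C2 and the breaking O9-O8 compare? At the transition state, C2-O9 and O9-O8 are about equally far along.

Where does H9 stand in all this? H9-O3 and O9-H9 are about equally far along at the transition state.

How far have the changes come on average? Judged by how far the bond changes have come at the transition state, 29% on average (under 40% early, over 60% late), the transition state is early; the per cent of the stretch says where it lies on the way, which is another measure.

Do the bonds change together or one after the other? Along the path C2-O9 and O9-O8 change together, and along the path H9-O3 and O9-H9 change together. Along the path the bonds change in one stage.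

How do these pairs stand to each other? Along the path H9-O3 lags behind C2-O9, and along the path O9-O8 changes before O9-H9.

And the two bonds to O9 along the path? Along the path C2-O9 changes before C10-O9.

The bonds to watch next are H9-O3 and O9-H9, and with them C10-O9. Then, 76% into the stretch of the path in which the bonds change, the electronic energy at B3LYP-D3(BJ)/def2-SVP in the gas phase stands at 8.3 kcal/mol above the complex of the two partners; C2-O9 is 1.46 Å long (bond order 0.88), C10-O9 is 1.95 Å long (0.52), H9-O3 is 1.39 Å long (0.35), O9-H9 is 1.16 Å long (0.51), O9-O8 is 2.15 Å long (0.15).

The point at 76% of that stretch is not the path's end: its energy stands 58.4 kcal/mol above the minimum at the product end of the path. For the step as drawn, the calculation gives a -50.1 kcal/mol reaction energy at B3LYP-D3(BJ)/def2-SVP in the gas phase, in electronic energy, between the minima at the two ends of the path.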